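Which bonds can form when `N#Cc1cccc(N=[N+]=[N-])c1` meets `C=C(C)[N+](=O)[O-]`, and how high is the barrier on each way of joining them?

Let us start with what the drawings show, before any calculation. With the atoms labelled, the azide is `N#Cc1cccc([N:4]=[N+:3]=[N-:9])c1` and the alkene is `C[C:8]([N+](=O)[O-])=[CH2:1]`. The azide holds a chain of three nitrogens. N4 carries the benzene ring, and that ring has a cyano group in the meta position. N3 stands in the middle of the chain, and N9 is the bare terminal nitrogen at its end. On the alkene, C8 carries a methyl group and a nitro group, and C1 is a methylene end.

You can see the fork already. Each partner has two ends, and a ring closes when both ends of the azide chain find both ends of the alkene. That can happen in two ways. On the path called substituted carbon at substituted nitrogen, N4-C8 and N9-C1 form, giving `C[C@@:8]1([N+](=O)[O-])[CH2:1][N:9]=[N:3][N:4]1c1cccc(C#N)c1`. On the path called substituted carbon at terminal nitrogen, N4-C1 and N9-C8 form, giving `C[C@@:8]1([N+](=O)[O-])[CH2:1][N:4](c2cccc(C#N)c2)[N:3]=[N:9]1`. In either case two bonds form, the carbon-carbon double bond drops to a single bond, and N4-N3 drops to a single bond. On both paths the reacting atoms form a ring of five atoms at the transition state.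

What would one expect from the structures alone? The forecaster reasoned that the alkene would be the far more electron-poor partner. It reasoned that the filled orbital of the azide would pair with the empty orbital of the alkene. That empty orbital was thought to be concentrated on C1, and that filled orbital was thought to be largest on N4. The forecaster judged that N4 should join C1 and N9 should join C8. The forecaster thought that the methyl and nitro groups on C8 would press against the ring on N4 if those two atoms joined. It reasoned that the bare end N9 would give C8 more room. The forecaster expected that the substituted carbon at terminal nitrogen path would have the lower barrier.

Unless something else is named, an energy here is an electronic energy at ωB97M-V/def2-TZVP on geometries from B3LYP-D3(BJ)/def2-SVP in the gas phase, and a barrier is counted from the separated molecules. On the two barriers, the blind forecast that the substituted carbon at terminal nitrogen path would have the lower barrier does not hold: the barrier in electronic energy above the separated molecules at ωB97M-V/def2-TZVP//B3LYP-D3(BJ)/def2-SVP in the gas phase on the substituted carbon at terminal nitrogen path, 18.0 kcal/mol, and that on the substituted carbon at substituted nitrogen path, 17.9 kcal/mol, are about the same.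

Let us now look at the saddle points themselves. For each path we ask how long the two new bonds are and how far their bond orders have changed. By bond order is meant the Wiberg bond order in the IAO basis, at B3LYP-D3(BJ)/def2-SVP.

Begin with the substituted carbon at substituted nitrogen path. Its new bonds are N4-C8 and N9-C1. N9-C1 at the transition state of the substituted carbon at substituted nitrogen path, 1.99 Å, is shorter than N4-C8, 2.19 Å. N9-C1 has made 45% of its change in bond order at the transition state of the substituted carbon at substituted nitrogen path, and N4-C8 has made 29% of its change in bond order.

The substituted carbon at terminal nitrogen path gets the same two questions. Its new bonds are N4-C1 and N9-C8. N9-C8 at the transition state of the substituted carbon at terminal nitrogen path, 2.20 Å, is longer than N4-C1, 2.07 Å. N4-C1 has made 39% of its change in bond order at the transition state of the substituted carbon at terminal nitrogen path, and N9-C8 has made 32% of its change in bond order.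

Where do the two saddle points stand along their paths? The transition state is early in both paths.

How far apart do the two barriers stand? The barrier in electronic energy above the separated molecules at ωB97M-V/def2-TZVP//B3LYP-D3(BJ)/def2-SVP in the gas phase of the substituted carbon at substituted nitrogen path and that of the substituted carbon at terminal nitrogen path lie 0.1 kcal/mol apart, which counts as about the same. The substituted carbon at substituted nitrogen path and the substituted carbon at terminal nitrogen path lie too close to name a winner.

And the two ring products? The reaction energy in electronic energy between the separate, relaxed molecules of the two sides at ωB97M-V/def2-TZVP//B3LYP-D3(BJ)/def2-SVP in the gas phase on the substituted carbon at terminal nitrogen path, -29.8 kcal/mol, and that on the substituted carbon at substituted nitrogen path, -29.6 kcal/mol, are about the same.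

One comparison remains, which takes the same two saddle points with a second set of energies. The barrier in electronic energy above the separated molecules at B3LYP-D3(BJ)/def2-SVP in the gas phase on the substituted carbon at substituted nitrogen path, 11.0 kcal/mol, is lower than that on the substituted carbon at terminal nitrogen path, 12.5 kcal/mol.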